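In `C1CCC(C[C@:5]2([Cl:3])[N:9]=[N:4]2)C1>>C1CCC(C[C:5][Cl:3])C1.[N:9]#[N:4]` I see C5-N9 and C5-N4, and both break. Two bonds go, then, and both sit on C5. N9-N4 is drawn double on the left and triple on the right. Cl3 sits on C5 on both sides. I commit to that reading. This is the cyclopentyl member, and its reactant is `[Cl:3][C:5]1(CC2CCCC2)[N:9]=[N:4]1`. The ring in that drawing has three atoms. C5 holds four bonds there: one to N9, one to N4, one to Cl3 and one to a methylene carbon. In the drawn product C5 keeps two of them.

Now the partner. The trifluoromethoxy member starts from `FC(F)(F)OCC1(Cl)N=N1` and runs as `FC(F)(F)OC[C@@:5]1([Cl:3])[N:9]=[N:4]1>>FC(F)(F)OC[C:5][Cl:3].[N:9]#[N:4]`. The reacting atoms carry the same labels. I compare the two drawings. Both hold the ring and Cl3. Both hold the methylene carbon on C5. Only what hangs on that methylene carbon differs: a cyclopentyl ring in one member, a trifluoromethoxy group in the other. So the change stands one atom away from C5, the carbon that loses two bonds. It stands on neither nitrogen.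

That leaves me three questions. How high is each barrier? How far has each bond at C5 come in each member? Where does each step end?

I fix the energy convention now. Unless something else is named, an energy here is an electronic energy at ωB97M-V/def2-TZVP on geometries from B3LYP-D3(BJ)/def2-SVP in the gas phase, and a barrier is counted from the reactant at its lowest located minimum. The barrier is my opening question. From the trifluoromethoxy member to the cyclopentyl member the barrier in electronic energy above the reactant at its lowest located minimum at ωB97M-V/def2-TZVP//B3LYP-D3(BJ)/def2-SVP in the gas phase goes up by 4.7 kcal/mol, from 31.4 kcal/mol to 36.1 kcal/mol.

Now I look at each transition state. The bond orders are of Wiberg's kind, in the IAO basis and the charges are IAO charges, at B3LYP-D3(BJ)/def2-SVP. On the position along the path, the transition state is central in both members.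

I go bond by bond. I take C5-N9 now. How far has it come in each member? The share of its change in bond order that C5-N9 has made at the transition state of the cyclopentyl member, 34%, is smaller than that at the transition state of the trifluoromethoxy member, 50%. Then C5-N4, the other bond at C5. How far has that one come? The share of its change in bond order that C5-N4 has made at the transition state of the cyclopentyl member, 47%, is larger than that at the transition state of the trifluoromethoxy member, 35%.

Next the charges, atom by atom, around the ring. I start at C5, the ring atom bonded to the methylene carbon. Here, the charge on C5 at the transition state of the trifluoromethoxy member, -0.07 e, and that at the transition state of the cyclopentyl member, -0.05 e, are about the same. On to N9. The charge on N9 at the transition state of the trifluoromethoxy member, -0.03 e, is more negative than that at the transition state of the cyclopentyl member, 0.01 e. And N4. The charge on N4 at the transition state of the trifluoromethoxy member, 0.02 e, is more positive than that at the transition state of the cyclopentyl member, -0.07 e.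

Where does each step end? Both drawn products hold C5 with two bonds, to Cl3 and to the methylene carbon, beside a free nitrogen molecule. The reaction energy in electronic energy between the separate, relaxed molecules of the two sides at ωB97M-V/def2-TZVP//B3LYP-D3(BJ)/def2-SVP in the gas phase for the cyclopentyl member, 9.5 kcal/mol, is higher than that for the trifluoromethoxy member, 5.5 kcal/mol.

Now a second pair of barriers. The barrier in electronic energy above the reactant at its lowest located minimum at B3LYP-D3(BJ)/def2-SVP in the gas phase for the cyclopentyl member, 36.3 kcal/mol, is higher than that for the trifluoromethoxy member, 31.8 kcal/mol.

Does the share of change at C5-N9 go along with the barrier here?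

In this pair the lower barrier in electronic energy above the reactant at its lowest located minimum at ωB97M-V/def2-TZVP//B3LYP-D3(BJ)/def2-SVP in the gas phase goes with the larger share of its change in bond order that C5-N9 has made at the transition state.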